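In `CC(C)O[C@H:8]1[CH:2]=[CH:5][S:1]1>>CC(C)O/[CH:8]=[CH:2]/[CH:5]=[S:1]`, S1-C8 has to break, while C2-C8 and S1-C5 each rise to a double bond.

The step drawn here, read from left to right, is a four-electron ring opening of a 2H-thiete.

What is the molecule on the left? It is a four-membered ring of one sulfur atom and three carbon atoms, with one carbon-carbon double bond inside the ring.

What is the molecule on the right? It is an open chain, an unsaturated thioaldehyde, with S1 at one end and the isopropoxy group at the other.

What becomes of the double bond of the ring? C5-C2 drops to a single bond.

What sits at the carbon that parts from sulfur? The isopropoxy group stands on C8 through its oxygen atom, and C8 is a stereocentre as drawn in the reactant. In the product, C8 is an alkene carbon and no stereocentre remains.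

How is the new alkene drawn? It is trans across C2-C8, with the isopropoxy group and the thioaldehyde end on opposite sides.

Geometries, harmonic frequencies and energies are all computed at B3LYP-D3(BJ)/def2-SVP in the gas phase; in this class one molecule becomes another; both reaction energies are taken between the reactant and the product, each at its lowest located minimum, the reactant side's energy being taken off the product side's; each species counts as an ideal gas at 1 atm, 298.15 K. A correction of +0.1 kcal/mol leads from this step's reaction energy of -17.6 kcal/mol in electronic energy to -17.5 kcal/mol in free energy. This correction is made of +0.7 kcal/mol in zero-point energy and thermal enthalpy and -0.6 kcal/mol in the entropy term. Class aside, over 14,077 computed steps in which one molecule becomes another, none larger than 26 non-hydrogen atoms, the median of the corrections is 0.0 kcal/mol and four in five fall between -1.7 kcal/mol and +2.8 kcal/mol; so a step of no known class is estimated by its electronic reaction energy unchanged, with 2.8 kcal/mol as the margin. Among 52 counted steps of this class the median correction is -0.9 kcal/mol; -1.5 kcal/mol to -0.2 kcal/mol holds four in five; the step told here stands over that range. To estimate the reaction energy in free energy of a further step of this class, take 0.9 kcal/mol off its electronic reaction energy and allow 0.7 kcal/mol, that range's farthest reach from its median; a margin here is on the correction alone, not on the reaction energy's own accuracy. Here the rule by the count of molecules leaves -17.6 kcal/mol as it stands, and the calculation gives -17.5 kcal/mol: a gap of 0.1 kcal/mol, inside that rule's margin of 2.8 kcal/mol. The class's rule yields -17.6 kcal/mol less 0.9 kcal/mol, that is -18.5 kcal/mol, and leaves 1.0 kcal/mol to the computed -17.5 kcal/mol: outside the class's margin of 0.7 kcal/mol; on this step the rule by the count of molecules is the closer of the two.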